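Notes to self on the fluorodiene and aldehyde pair. The diene in both members is `[CH2:4]=[CH:8]/[CH:3]=[CH:6]/F`: fluorine sits on the terminus C6, and the other terminus, C4, is a bare methylene end. C3 and C8 are the inner carbons. The partner is an aldehyde, `[O:5]=[CH:7]C1CC1` in the cyclopropyl member and `CC(C)[CH:7]=[O:5]` in the isopropyl member, with C7 as the carbonyl carbon and O5 as its oxygen. Drawn out, C4-C7 forms and C6-O5 forms, and the product ring has six atoms, O5 among them. C8-C3 rises to a double bond. C4-C8, C3-C6 and C7-O5 each drop to a single bond.

The one change is the group on C7, a carbon that gains a bond. Both members have an endo transition state, with the reacting atoms in a ring of six atoms.

The forecaster reasoned that the cyclopropyl ring would conjugate weakly with the carbonyl, and that this stabilisation would be lost at the transition state. It expected that loss to raise the barrier slightly. The forecaster argued that the compact ring would pass easily through the endo approach, whereas the isopropyl group with its two freely rotating methyls would pay a penalty there. The forecaster judged that this relief would slightly outweigh the lost conjugation. The forecaster concluded that the two barriers would be effectively the same, with the cyclopropyl one expected on the lower side.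

What follows is electronic energy at ωB97M-V/def2-TZVP on geometries from B3LYP-D3(BJ)/def2-SVP in the gas phase wherever nothing else is named, with each barrier counted from the separated molecules. Now the barriers themselves: the blind forecast that the two barriers would come out about the same does not hold: the barrier in electronic energy above the separated molecules at ωB97M-V/def2-TZVP//B3LYP-D3(BJ)/def2-SVP in the gas phase for the cyclopropyl member, 25.2 kcal/mol, is higher than that for the isopropyl member, 22.9 kcal/mol. The blind forecast of 0.5 kcal/mol for the gap between the two barriers in electronic energy above the separated molecules at ωB97M-V/def2-TZVP//B3LYP-D3(BJ)/def2-SVP in the gas phase came out 1.8 kcal/mol too small. Going from the one group on C7 to the other, the barrier in electronic energy above the separated molecules at ωB97M-V/def2-TZVP//B3LYP-D3(BJ)/def2-SVP in the gas phase of the isopropyl member lies 2.3 kcal/mol below that of the cyclopropyl member.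

Next, each transition state, taking up C4-C7 as the bond on the carbon that carries the group, then C6-O5 on the oxygen next to it. Bond orders are Wiberg bond orders in the IAO basis, at B3LYP-D3(BJ)/def2-SVP. Side by side, the two members are about the same in the mean share of their change in bond order that the two forming bonds have made, the share of its change in bond order that C4-C7 has made, the share of its change in bond order that C6-O5 has made and the synchronicity, all at the transition state. The transition state is early in both members.

At the end of the step, with the ring closed, the reaction energy in electronic energy between the separate, relaxed molecules of the two sides at ωB97M-V/def2-TZVP//B3LYP-D3(BJ)/def2-SVP in the gas phase for the cyclopropyl member, -32.1 kcal/mol, is higher than that for the isopropyl member, -33.9 kcal/mol. Back to the barriers for a last look: the barrier in electronic energy above the separated molecules at B3LYP-D3(BJ)/def2-SVP in the gas phase for the cyclopropyl member, 20.9 kcal/mol, is higher than that for the isopropyl member, 18.3 kcal/mol.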